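The first thought on seeing the structures goes to the step as drawn: `F[C:4]1=[C:10](c2ccccc2Cl)[O:6][C:1](=[O:2])[C:9]1=[O:3]>>[O+:2]#[C-:1].F[C:4]([C:10](c1ccccc1Cl)=[O:6])=[C:9]=[O:3]`. As drawn, from left to right, this step is a loss of carbon monoxide from a furan-2,3-dione to an alpha-oxoketene. The reactant holds a five-membered ring. In that ring C1 carries the exocyclic oxygen O2 and C9 carries O3, while fluorine stands on C4 and the ortho-chlorinated aryl ring on C10. As drawn, O6-C1 and C1-C9 break, and C1 leaves with O2 as carbon monoxide. In the fragment left behind, O6-C10 rises to a double bond, C9-C4 rises to a double bond, and C4-C10 drops to a single bond; in the carbon monoxide, C1-O2 rises to a triple bond.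

The forecaster reasoned that O6-C1 was the weaker of the two breaking bonds and that the lone pair of O6 was already pushing toward a carbonyl at C10. It expected that bond to be far along at the transition state. In the forecaster's view C1-C9 should lag, since its cleavage would become favorable only once C9 could relax into the linear ketene. The forecaster pictured that bond as stretched and still partly intact. The forecaster judged that the fluorine would raise the barrier a little and that the aryl ring would offset part of that rise. It expected the release of a small gas molecule to lower the free-energy barrier somewhat. The forecaster inferred a single figure for the barrier and one length for each breaking bond; it judged the transition state central, since the lagging carbon-carbon bond should have only begun to lengthen.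

The calculation now speaks to each of these items in turn. The setting, unless another is named: free energy (low modes after Grimme, 1 atm), ωB97M-V/def2-TZVP//B3LYP-D3(BJ)/def2-SVP, the gas phase, with a barrier measured from the reactant at its lowest located minimum. The climb from the reactant comes out as a 27.7 kcal/mol barrier at ωB97M-V/def2-TZVP//B3LYP-D3(BJ)/def2-SVP in the gas phase, in free energy (low modes after Grimme, 1 atm), above the reactant at its lowest located minimum. The blind forecast of 31.0 kcal/mol for the barrier in free energy (low modes after Grimme, 1 atm) above the reactant at its lowest located minimum at ωB97M-V/def2-TZVP//B3LYP-D3(BJ)/def2-SVP in the gas phase came out 3.3 kcal/mol too high. For the step as a whole the calculation gives a 5.9 kcal/mol reaction energy at ωB97M-V/def2-TZVP//B3LYP-D3(BJ)/def2-SVP in the gas phase, in free energy (low modes after Grimme, 1 atm), between the separate, relaxed molecules of the two sides.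

The geometry comes next, beginning with the carbon-oxygen bond. The path starts from O6-C1 at 1.39 Å at the reactant end of the path and passes through O6-C1 at 2.23 Å at the transition state. The forecast of 1.98 Å for O6-C1 came out 0.25 Å too short. The second breaking bond offers C1-C9 at 1.56 Å at the reactant end of the path, then C1-C9 at 2.22 Å at the transition state. The forecast of 1.75 Å for C1-C9 came out 0.47 Å too short.

What remains is the look of the saddle point. Bond orders are Wiberg bond orders in the IAO basis and charges are IAO charges, at B3LYP-D3(BJ)/def2-SVP. On the departing carbon stands a charge of 0.47 e on C1 at the reactant end of the path, then a charge of 0.24 e on C1 at the transition state. The two breaking bonds carry a bond order of 0.16 for O6-C1 and a bond order of 0.26 for C1-C9. Around the rest of the ring the optimised structure has a bond order of 1.66 for O6-C10, a bond order of 1.44 for C9-C4 and a bond order of 1.13 for C4-C10. The path runs in one stage, and along the path C1-C9 lags behind O6-C1. How far have the breaking bonds come? O6-C1 stands at 85% of its change in bond order at the transition state, and C1-C9 stands at 71% of its change in bond order. The two breaking bonds have made 78% of their change in bond order on average. The blind forecast that the transition state would be central does not hold: the transition state is late.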